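What sits on the reacting atoms of this step, and which bonds change when the two molecules join? The groups can be read straight from the drawing, with a trifluoromethyl group on one end of the ketene and a ring oxygen next to one end of the alkene: `O=[C:9]=[CH:2]C(F)(F)F.C1C[CH:8]=[CH:7]O1>>O=[C:9]1[C@H:2](C(F)(F)F)[C@H:7]2OCC[C@@H:8]12`. The step drawn here, read from left to right, is a [2+2] cycloaddition of a ketene with an alkene to a cyclobutanone. In the ketene, C2 carries the trifluoromethyl group and one hydrogen and is doubly bonded to C9, and C9 is doubly bonded to oxygen. The alkene partner is a five-membered ring of one oxygen atom, two methylene carbons, C7 and C8, with the double bond between C8 and C7. C7 carries one hydrogen and is bonded to the ring oxygen. C8 carries one hydrogen and is bonded to a methylene carbon of the ring. Two bonds form, C2-C7 and C9-C8. C2-C9 drops to a single bond, and C8-C7 drops to a single bond. The product is a cyclobutanone fused to the five-membered ring: the four-membered ring runs through C9, C2, C7 and C8, and the two rings share the C7-C8 edge. C9 is the carbonyl carbon, bonded to C2 and C8. The product is drawn with a defined configuration at C2, C7 and C8. The energies are electronic, in the gas phase; a reaction energy is the difference between the separate, relaxed molecules of the two sides; the geometries come from B3LYP-D3(BJ)/def2-SVP and stay the same at both levels. At B3LYP-D3(BJ)/def2-SVP this step's reaction energy is -28.9 kcal/mol; at B3LYP-D3(BJ)/def2-TZVP it is -21.6 kcal/mol, a shift of +7.3 kcal/mol. Over 85 counted steps of this class, the median shift is +6.3 kcal/mol and eight of ten fall between +5.6 kcal/mol and +7.1 kcal/mol; this step is among those counted and lies over that span. As to a further step of the class, the estimate of the reaction energy at B3LYP-D3(BJ)/def2-TZVP is the value at B3LYP-D3(BJ)/def2-SVP plus 6.3 kcal/mol; 0.8 kcal/mol is the margin, that span's farthest reach from its median; what the margin covers is the shift's spread among the counted steps, not the error of either level. Worked on this step, -28.9 kcal/mol plus 6.3 kcal/mol makes -22.6 kcal/mol; the calculation at B3LYP-D3(BJ)/def2-TZVP has -21.6 kcal/mol, 1.0 kcal/mol away, outside the margin. This step's reaction energy is better taken from ωB97M-V/def2-TZVP, which on the same geometries gives -28.7 kcal/mol.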